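`O=c1o[cH:8][cH:9][cH:3][c:2]1C(F)(F)F.c1coc([C:7]#[CH:4])c1>>O=C1O[C@H:8]2[CH:9]=[CH:3][C@:2]1(C(F)(F)F)[C:7](c1ccco1)=[CH:4]2`

`O=c1o[cH:8][cH:9][cH:3][c:2]1C(F)(F)F.CC(C)(C)[C:7]#[CH:4]>>CC(C)(C)[C:7]1=[CH:4][C@H:8]2OC(=O)[C@:2]1(C(F)(F)F)[CH:3]=[CH:9]2`

Each of the two reactions drawn here, read from left to right, is a Diels-Alder reaction of a 2-pyrone with an alkyne.

The single change between the two structures is the group on C7 of the alkyne: the 2-furyl member carries a furan ring there, joined through the ring carbon next to the furan oxygen, and the tert-butyl member carries a tert-butyl group. C4, the other alkyne carbon, bears a hydrogen atom in both members. Both members share the pyrone, a six-membered ring with one oxygen atom and a carbonyl group beside that oxygen. In this ring, C8 is bonded to the ring oxygen, and C2 is bonded to the carbonyl carbon and bears a trifluoromethyl group. In both reactions, two bonds form, C2-C7 and C8-C4, and none breaks. The varied group therefore sits directly on a reacting atom, one that gains a bond. C3-C9 rises to a double bond, while C2-C3 and C9-C8 each drop to a single bond. C7-C4, a triple bond in the alkyne, is a double bond in the product. Each product is a bicyclic lactone with C2 and C8 as its bridgeheads. Three bridges link these two atoms: the carbonyl carbon with the ring oxygen, the C3-C9 unit, and the C7-C4 unit.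

At 1.0 kcal/mol or less a gap counts as too close to call; both members' barriers are counted from the separated molecules; both kinds of energy rest on the geometries computed at B3LYP-D3(BJ)/def2-SVP, and the harmonic frequencies are computed there too; the level B3LYP-D3(BJ)/def2-SVP and the gas phase hold for every barrier here; a zero-point-corrected energy holds the electronic energy and the zero-point energy of the harmonic vibrations.

The 2-furyl member comes to a barrier of 12.9 kcal/mol in electronic energy, the tert-butyl member to one of 18.9 kcal/mol; the gap is 6.0 kcal/mol, and the lower barrier is the 2-furyl member's.

In the zero-point-corrected energy one finds a barrier of 13.4 kcal/mol for the 2-furyl member and of 19.6 kcal/mol for the tert-butyl member, a gap of 6.2 kcal/mol with the 2-furyl member as the lower.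

From electronic energy to the zero-point-corrected energy the 2-furyl member's barrier moves by +0.5 kcal/mol and the tert-butyl member's by +0.7 kcal/mol; taken as the tert-butyl member's barrier less the 2-furyl member's, the gap is +6.0 kcal/mol in electronic energy and +6.2 kcal/mol in the zero-point-corrected energy, a move of 0.2 kcal/mol.

With 533 pairs of 315 reactions of this class counted, barriers move by 0.7 kcal/mol in the median, gaps by 0.2 kcal/mol, each taken without its sign; in eight of ten pairs the gap moves by 0.3 kcal/mol at most; the order that is called in electronic energy, in 344 pairs, stands in the zero-point-corrected energy in 336, is turned round in none and is too close to call in 8; the count holds this pair too.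

With a further pair of the class in view, the gap in electronic energy carries over to the zero-point-corrected energy as it is, within 0.3 kcal/mol in eight cases of ten; the barriers themselves move at least twice as far: 0.7 kcal/mol in the median against 0.2 kcal/mol; the 0.3 kcal/mol comes from the spread of the gaps' moves and holds nothing of the error of the harmonic treatment.

This pair's own move of the gap, 0.2 kcal/mol, lies within the 0.3 kcal/mol of eight in ten; the order of the two holds, with the 2-furyl member the lower in electronic energy as in the zero-point-corrected energy.

How often such an estimate holds was counted on some computed cases of the class; for further cases it may hold less often.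

With the geometries unchanged, a better level, ωB97M-V/def2-TZVP, gives electronic barriers of 22.8 kcal/mol for the 2-furyl member and 26.0 kcal/mol for the tert-butyl member.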